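`[CH:7]#[N+:8][CH2-:2].C[C:5](C(F)(F)F)=[CH2:1]>>C[C@:5]1(C(F)(F)F)[CH:7]=[N:8][CH2:2][CH2:1]1`

`[CH:7]#[N+:8][CH2-:2].C[C:5](C=O)=[CH2:1]>>C[C@@:5]1(C=O)[CH:7]=[N:8][CH2:2][CH2:1]1`

One class holds both reactions shown: taken from left to right as drawn, either one is a 1,3-dipolar cycloaddition of a nitrile ylide to an alkene.

One group is exchanged between the two drawings: the trifluoromethyl member has a trifluoromethyl group where the formyl member has a formyl group. On the left-hand side of each reaction stand two separate molecules. One is the nitrile ylide, a chain of C7, N8 and C2, with a carbon-nitrogen triple bond between C7 and N8, a positive formal charge on N8 and a negative one on C2. The other is an alkene with a double bond between C5 and C1; C1 is a methylene end, and C5 carries a methyl group and the exchanged group. On the right-hand side stands a single neutral molecule with a five-membered ring that holds one nitrogen. In both reactions two bonds form that the left-hand side lacks: C7-C5 and C2-C1. C5-C1 drops to a single bond, the triple bond from C7 to N8 is a double bond in the ring, and both formal charges are gone. The exchanged group is bonded directly to C5 on both sides: on the left-hand side to an end of the double bond, on the right-hand side to a ring carbon that carries the new bond C7-C5. In neither member does the group itself have a bond that changes.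

Reactants and products keep their gas-phase structures, and the solvent model is applied to these in a single-point calculation; neither the kind of energy nor the level changes: each number is an electronic reaction energy at B3LYP-D3(BJ)/def2-SVP; both reaction energies are defined alike: the difference between the separate, relaxed molecules of the two sides, with the left-hand side subtracted; which member has the lower, that is the more negative, reaction energy is said only for differences above 1.0 kcal/mol.

Taken in the gas phase, the reaction energy is -70.9 kcal/mol in the trifluoromethyl member's case and -64.5 kcal/mol in the formyl member's: the trifluoromethyl member is lower in reaction energy by 6.4 kcal/mol.

In a conductor-like polarizable continuum model of toluene the reaction energy of the trifluoromethyl member is -70.7 kcal/mol and that of the formyl member -64.2 kcal/mol; the two differ by 6.5 kcal/mol, with the trifluoromethyl member the lower.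

The formyl member's reaction energy less the trifluoromethyl member's equals the energy of an exchange on paper, in which the formyl member's reaction runs forwards and the trifluoromethyl member's backwards.

Between the gas phase and the conductor-like model of toluene the shifts in reaction energy are +0.2 kcal/mol for the trifluoromethyl member, +0.3 kcal/mol for the formyl member; the difference reads +6.4 kcal/mol in the gas phase and +6.5 kcal/mol in the conductor-like model of toluene and so changes by 0.1 kcal/mol.

In this class, where 149 pairs of 176 reactions are counted, one reaction energy shifts by 0.3 kcal/mol and a pair's difference by 0.2 kcal/mol (median sizes); in eight pairs out of ten the difference changes by 0.3 kcal/mol at most; a lower member can be named in the gas phase in 115 pairs: in the conductor-like model of toluene the same member is lower in 113, the other in none, and the call is too close in 2; this pair is part of that count.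

Looking ahead to the next pair of this class, the difference in the gas phase serves as the estimate in the conductor-like model of toluene, to within 0.3 kcal/mol eight times out of ten; the lower member stays the lower in 113 of 115 pairs that can be ranked; for a single reaction energy the median shift is 0.3 kcal/mol, above the difference's 0.2 kcal/mol yet under two times that; what is measured is the change of medium, not the error of the continuum model.

Carried over unchanged, this pair's difference would be off by 0.1 kcal/mol, within the 0.3 kcal/mol allowed; in the gas phase as in the conductor-like model of toluene, the lower reaction energy belongs to the trifluoromethyl member.

How often such an estimate holds was counted on some computed cases of the class; for further cases it may hold less often.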